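`c1c[c:1](c(cc1Cl)Cl)-[n:6]1[c:5]([n:7]c(n1)C(=O)NN1C[C@H]2[C@H](CCC2)C1)-[c:2]1[cH:4]cc(c[c:3]1[O:8]C)Cl` is compound P. Begin at the saturated end, a fused pair of five-membered rings whose ring nitrogen is bonded to the amide nitrogen. The amide carbonyl hangs on a triazole, and across that five-membered ring C5 is bonded to C2 of a benzene ring carrying a chlorine and a methoxy group. That C2-C5 bond is our axis. A dichlorophenyl ring hangs from the triazole through C1. Next to the axis of compound P, C4 bears a hydrogen, C3 bears a methoxy group, N7 is bare and N6 bears an aryl ring. The origin of both energies and geometries is a neural network potential, OrbMol v2.

`O(C)[c:14]1cc(c[cH:16][c:9]1-[n:11]1[c:15](nn[n:13]1)-[c:12]1cc(OC)c(c(OC)c1)OC)-c1sc2c(ccc(F)c2)n1` is compound Q. Start at its trimethoxyphenyl ring, where C12 is bonded to C15 of a tetrazole. Next door in that ring, N11 carries C9 of a benzene ring, and the far edge of that benzene ring holds a fluorine-bearing benzothiazole. N11-C9 is the axis here. Next to the axis of compound Q, N13 is bare, C15 bears an aryl ring, C16 bears a hydrogen and C14 bears a methoxy group.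

`[n:23]1(nc(C(F)(F)F)[cH:25][c:18]1-[c:17]1[c:19]([O:21]C)c2ccoc2c[c:22]1O)-[c:20]1ccc(cc1)S(N)(=O)=O` is compound R. Start at the trifluoromethyl group on a pyrazole and walk round that five-membered ring to C18, which is bonded to C17 of a benzofuran. A benzene ring with a sulfonamide sits on the pyrazole through C20. Around C17-C18 of compound R, C19 bears a methoxy group, C22 bears a hydroxy group, N23 bears an aryl ring and C25 bears a hydrogen. In each the step is a rotation around the bond that joins two aromatic rings, through the flat form. How do the barriers rank across these molecules?

Take compound P first. In the flat form of compound P C3 lines up with N7, and C4 with N6. At the saddle point the angle between the two ring planes of compound P comes to 4°; it is about 55° before the turn and about 65° after the turn. N6-C1 of compound P turns as well on the way. At the saddle point, where C3 of compound P meets N7, O8···N7 is down to 2.64 Å. The potential imitates ωB97M-V/def2-TZVPD.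

Compound Q goes next. In the flat form of compound Q C15 lines up with C16, and N13 with C14. The twist about N11-C9 of compound Q goes from about 80° before the turn to 0° in the transition structure and to about 80° after the turn. The group joined through C15-C12 of compound Q turns as well. At the saddle point, where C15 of compound Q meets C16, C12···H16 is down to 2.25 Å. One transition state was computed for each molecule, and others may exist.

Compound R finishes the set. In the flat form of compound R C19 lines up with C25, and C22 with N23. The twist about C17-C18 of compound R is about 60° before the turn, 3° at the transition state and about 70° after the turn. The group joined through O21-C19 of compound R turns as well. A turn about N23-C20 of compound R comes with the motion. Where C19 of compound R passes C25, the nearest approach is O21···H25 at 2.08 Å.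

The zero is the starting minimum, in gas-phase electronic energy. The computation finds a barrier of 5.7 kcal/mol for compound P. Each barrier comes from one starting conformer only. The end of compound P lies at 0.8 kcal/mol against the start, which counts as level. Next comes a saddle point 10.9 kcal/mol above the start for compound Q. The end of compound Q lies at 0.1 kcal/mol against the start, which counts as level. Last stands a 16.3 kcal/mol barrier for compound R. End minus start of compound R is 0.6 kcal/mol, too little to call one the lower. The barriers rise in the order compound P, compound Q, compound R. Keep the drawings beside that order. The molecules differ in more than the groups next to the axis.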